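In `C=[C:8](/[C:2](C)=[CH:9]\O)[CH:3](C)[CH3:5]`, C9 carries a hydroxyl group and is doubly bonded to C2, which bears a methyl group. C2 is joined to C8, and C8 carries a methylene end as well as C3. C3 bears a methyl group and C5, a second methyl carbon, so C3 and its two carbons make up an isopropyl group on C8. One of the hydrogens on C5 is H5, and the chain from C5 runs through C3, C8 and C2 to C9.

The reaction as drawn is `C=[C:8](/[C:2](C)=[CH:9]\O)[CH:3](C)[CH3:5]>>C[CH:3]=[CH2:5].C=[C:8]=[C:2](C)[CH2:9]O`. H5 moves from C5 to C9: the C9-H5 bond forms, while the C5-H5 and C3-C8 bonds break in the same step. C3-C5 rises to a double bond, C8-C2 rises to a double bond, and C2-C9 drops to a single bond. The one reactant gives two products: `[CH2:5]=[CH:3]C`, built from C3, C5 and the methyl group on C3, and `C=[C:8]=[C:2](C)[CH2:9]O`, which keeps the hydroxyl group on C9.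

At the saddle point the reacting atoms form a ring of six atoms. The saddle point and the minima on both sides were optimised at B3LYP-D3(BJ)/def2-SVP in the gas phase, and B3LYP/def2-SVP and M06-2X/def2-TZVP are single points on those geometries. How high is the barrier at each level, and how far does the number differ from one level to another? Energies are given in electronic energy at B3LYP-D3(BJ)/def2-SVP in the gas phase, unless something else is named, and a barrier is counted from the minimum at the reactant end of the path.

For this saddle point, at B3LYP-D3(BJ)/def2-SVP, in electronic energy, the D3(BJ) dispersion term moves the barrier, counted from the minimum at the reactant end of the path, by 0.9 kcal/mol, which counts as about the same. Next, set against B3LYP-D3(BJ)/def2-SVP, M06-2X/def2-TZVP//B3LYP-D3(BJ)/def2-SVP raises the barrier, counted from the minimum at the reactant end of the path, by 4.5 kcal/mol, both in electronic energy in the gas phase. For this transfer of H5 from C5 to C9, the barrier in electronic energy above the minimum at the reactant end of the path in the gas phase, always with the saddle point and the minima on both sides as optimised at B3LYP-D3(BJ)/def2-SVP, comes to 67.5 kcal/mol at B3LYP-D3(BJ)/def2-SVP, 68.4 kcal/mol at B3LYP/def2-SVP and 72.0 kcal/mol at M06-2X/def2-TZVP.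

What separates the two ends of the path? The calculation gives a 36.8 kcal/mol reaction energy in electronic energy between the minima at the two ends of the path at B3LYP-D3(BJ)/def2-SVP in the gas phase. Beside it stands a 33.9 kcal/mol reaction energy in electronic energy between the minima at the two ends of the path at B3LYP/def2-SVP//B3LYP-D3(BJ)/def2-SVP in the gas phase. Next comes a 35.4 kcal/mol reaction energy in electronic energy between the minima at the two ends of the path at M06-2X/def2-TZVP//B3LYP-D3(BJ)/def2-SVP in the gas phase.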